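`c12ncc[c:1](c1cc(F)cc2)[C@H:6]1[CH2:2][CH2:5][C@H:7]([NH:8]C(=O)Nc2ccc(cc2)Cl)[CH2:4][CH2:3]1`

Every bond stays in place on both sides of this step. The stereocentres at C7 and C6 stay as drawn too. Only the shape of one ring is in play. Here is the molecule: `c12ncc[c:1](c1cc(F)cc2)[C@H:6]1[CH2:2][CH2:5][C@H:7]([NH:8]C(=O)Nc2ccc(cc2)Cl)[CH2:4][CH2:3]1`. OrbMol v2 (a neural network potential) supplied coordinates and energies. I start with the ring. I walk round it along C7-C5, C5-C2, C2-C6, C6-C3, C3-C4 and C4-C7. That is a cyclohexane, and all of its atoms are in the moving part. C7 and C6 face each other across it. Each of them carries a single hydrogen and a single substituent. The other four ring atoms are bare methylene groups. On C7 I find N8, the first nitrogen of a urea. The urea's carbonyl leads to a second nitrogen, and that nitrogen holds a chlorophenyl ring. On C6 I find C1, an aromatic carbon of a fluoroquinoline. C1 lies in the nitrogen-bearing ring of the quinoline, beside the ring fusion. The fluorine sits on the other ring. Both large groups ride on the moving ring and go wherever it takes them. What happens here is a cyclohexane ring passing out of its chair. The drawing gives me connections and leaves the shape open. How do N8 and C1 stand at the start? N8 on C7 is equatorial and C1 on C6 is equatorial in the starting chair. Which shapes bound this step? A chair lies at the start and a twist-boat at the end. How much pucker does the ring carry along the way? At the top of the barrier the total pucker of the ring comes to 0.58 Å; it is 0.58 Å in the chair and 0.74 Å in the twist-boat. The potential was fitted to ωB97M-V/def2-TZVPD. Now I want the cost of the climb, and where it ends. Values are gas-phase electronic energy, counted from the starting minimum, save where noted. I read the climb twice, and the ring pays a 12.0 kcal/mol barrier in electronic energy and a free energy barrier of 12.0 kcal/mol at 298 K (low modes treated after Grimme). The path was followed from one starting conformer. The step ends 8.0 kcal/mol above its start in electronic energy. In free energy at 298 K the end lies at 8.3 kcal/mol against the start. From the end of the step, the ring faces a return barrier of 4.0 kcal/mol in electronic energy. The inverted chair lies beyond this step and was left out.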